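The step is `C[N+:4](=[NH:2])[NH-:5].[CH:1]#[CH:7]>>C[N:4]1[NH:2][CH:1]=[CH:7][NH:5]1`. In `C[N+:4](=[NH:2])[NH-:5]` the nitrogen N4 carries the methyl group and stands between the nitrogens N2 and N5, each of which bears one hydrogen. N4 has the formal positive charge, N5 has the formal negative charge, and a double bond joins N4 to N2. The two outer nitrogens carry only their hydrogens, so the methyl group sits next to the atoms that gain new bonds and on neither of them. In `[CH:1]#[CH:7]` a triple bond joins C1 and C7, and each of these carbons bears one hydrogen.

Which bonds change as drawn? Two bonds form: N2-C1 and N5-C7. N2-N4 drops to a single bond. C1-C7, triple in the reactant, stands as a double bond in `C[N:4]1[NH:2][CH:1]=[CH:7][NH:5]1`. That product is a ring of five atoms, with the methyl group on N4.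

Where does the calculation begin? At the saddle point the reacting atoms form a ring of five atoms. This saddle point and the minima on both sides were optimised at B3LYP-D3(BJ)/def2-SVP, and every other level is a single point on those geometries.

How high is the barrier at the geometry's own level? For this text, barriers are counted from the separated molecules; unless something else is named they are given in electronic energy, in the gas phase, at B3LYP-D3(BJ)/def2-SVP. The calculation gives a 10.5 kcal/mol barrier in electronic energy above the separated molecules at B3LYP-D3(BJ)/def2-SVP in the gas phase.

What do the single points give for the same step? The first yields an 11.5 kcal/mol barrier in electronic energy above the separated molecules at M06-2X/6-31G(d)//B3LYP-D3(BJ)/def2-SVP in the gas phase. The second yields a 15.1 kcal/mol barrier in electronic energy above the separated molecules at ωB97M-V/def2-TZVP//B3LYP-D3(BJ)/def2-SVP in the gas phase.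

What of the energy between the two ends of the step? The geometry's own level assigns a reaction energy of -51.9 kcal/mol in electronic energy between the separate, relaxed molecules of the two sides at B3LYP-D3(BJ)/def2-SVP in the gas phase. The first single point yields a reaction energy of -57.1 kcal/mol in electronic energy between the separate, relaxed molecules of the two sides at M06-2X/6-31G(d)//B3LYP-D3(BJ)/def2-SVP in the gas phase. The second yields a reaction energy of -51.2 kcal/mol in electronic energy between the separate, relaxed molecules of the two sides at ωB97M-V/def2-TZVP//B3LYP-D3(BJ)/def2-SVP in the gas phase.

How far does each single point stand from the geometry's own level in the barrier? For the first single point, in electronic energy in the gas phase, the change from B3LYP-D3(BJ)/def2-SVP to M06-2X/6-31G(d)//B3LYP-D3(BJ)/def2-SVP moves the barrier, counted from the separated molecules, by 0.9 kcal/mol, which counts as about the same. For the second, in electronic energy in the gas phase, the change from B3LYP-D3(BJ)/def2-SVP to ωB97M-V/def2-TZVP//B3LYP-D3(BJ)/def2-SVP raises the barrier, counted from the separated molecules, by 4.6 kcal/mol.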